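Question: what does this step do to its bonds, and where does its barrier stand among steps of its kind? In `C/[C:9](N)=[N:5]/C[CH:1](C)[CH:3]=O>>C[C:9](N)([N:5]1C[CH:1]1C)[CH:3]=O`, C9 is the central carbon of an amidine, with a methyl group and an amino group on it and a double bond to N5, and C1, joined to N5 through a methylene group, carries a methyl group, a hydrogen and the formyl carbon C3. Sorted by what happens to the bonds, this step stands with steps that start from one molecule, from a public data set, recomputed alike, in which likewise a carbon-carbon bond forms, a carbon-nitrogen bond forms, a carbon-carbon bond breaks and a carbon-nitrogen double bond becomes a single bond. Of a structure only the changing bonds, and which of them have an atom in common, decide on membership; 10 non-hydrogen atoms is the largest member's size. The reactant is an open chain that holds an amidine at one end and an aldehyde at the other, and the product is an aziridine. In this step C1-C3 breaks and C9-C3 forms, which moves the formyl group from C1 onto C9. C1-N5 forms, and C9-N5 drops to a single bond. At the saddle point the reacting atoms C1, C3, C9 and N5 form a ring of four atoms. New in the product is a ring of three atoms, made up of N5, C1 and the methylene carbon, with the methyl group on C1. N5 in that ring bears C9, which now holds four substituents: its methyl group, its amino group, N5 and the formyl group.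

Electronic energies in the gas phase, barriers from the minimum at the reactant end of the path; both levels on geometries from B3LYP-D3(BJ)/def2-SVP. This step's barrier is 98.2 kcal/mol at B3LYP/def2-SVP and 97.7 kcal/mol at B3LYP-D3(BJ)/def2-SVP: it moves by -0.5 kcal/mol. Eight of ten of the 101 steps of its class computed alike show a move between -1.7 kcal/mol and 0.0 kcal/mol, with a median of -0.6 kcal/mol: this step lies inside that span. The class's median move, -0.6 kcal/mol, is smaller than the allowance, so it is the allowance that counts; the barrier at B3LYP-D3(BJ)/def2-SVP of a next step computed alike is estimated by its barrier at B3LYP/def2-SVP with the class's median added, give or take 1.1 kcal/mol: the sum lay that near in eight of ten or more of the steps counted. Taken as it is, this step's barrier at B3LYP/def2-SVP misses the one at B3LYP-D3(BJ)/def2-SVP by 0.5 kcal/mol; with the median added the sum reads 97.6 kcal/mol and misses by 0.1 kcal/mol: within the allowance. This step is one of the 101 steps counted.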